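I begin with what the forecaster could see. It saw the two structures, the bonds that change, the level, the medium and what was asked. It saw no number from the calculation: no energy, no length, no bond order. I write the step down as drawn: `[CH:4]#[N+:7][S-:5].CCO[CH:6]=[C:8](C)C>>CCO[C@H:6]1[CH:4]=[N:7][S:5][C:8]1(C)C`. The step drawn here, read from left to right, is a 1,3-dipolar cycloaddition of a nitrile sulfide to an alkene. Partner A is `[CH:4]#[N+:7][S-:5]`, which bears C4, S5 and N7, and partner B is `CCO[CH:6]=[C:8](C)C`, which bears C6 and C8.

I read the drawing before anything else. C4 carries one hydrogen and is triple-bonded to N7. N7 carries the positive charge and is bonded to S5, which carries the negative charge. In partner B, C6 carries the ethoxy group and one hydrogen. C6 is double-bonded to C8, and C8 carries two methyl groups. Two bonds form: C4-C6 and S5-C8. The triple bond C4-N7 becomes a double bond in the product, and the double bond C6-C8 drops to a single bond. The product is a five-membered ring holding one sulfur and one nitrogen.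

Now the reasoning built on that drawing. The forecaster reasoned that the ethoxy group would donate into the double bond. It reasoned that C4 would be the most electrophilic site of the dipole. The forecaster expected C4 and C6 to make the main early contact. Large sulfur with its long bonds should reach C8 from a distance. The forecaster expected C4-C6 to be fairly short at the transition state, and it expected S5-C8 to stay much longer.

The barrier came next in that reasoning. The forecaster judged the dipole to be small and highly reactive. It reasoned that such a dipole and an activated alkene should keep the barrier down, and that the two methyl groups on C8 should push it up somewhat. The forecaster expected a strong release of energy as the ring closed. It concluded that the transition state would be early, with both forming bonds still long.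

Now the calculation, and I take the geometry up front. The path has a single stage. For the new carbon-carbon bond, the optimised path shows C4-C6 measuring 1.52 Å at the product end of the path, and its saddle point has C4-C6 measuring 2.18 Å at the transition state. The forecast of 2.20 Å for C4-C6 came out 0.02 Å too long, which counts as a hit. I do the same for the new sulfur-carbon bond. The computed path has S5-C8 measuring 1.88 Å at the product end of the path, and its saddle point has S5-C8 measuring 2.88 Å at the transition state. The forecast of 2.60 Å for S5-C8 came out 0.28 Å too short.

How far have the bonds come at the saddle point? I fix the terms. By bond order is meant the Wiberg bond order in the IAO basis, by charge the IAO charge, at B3LYP-D3(BJ)/def2-SVP. The saddle point carries a bond order of 0.31 for C4-C6 at the transition state and a bond order of 0.22 for S5-C8. The drawn multiple bonds show a bond order of 2.20 for C4-N7 and a bond order of 1.52 for C6-C8. C4-C6 stands at 32% of its change in bond order, and S5-C8 stands at 24% of its change in bond order. On average the two forming bonds stand at 28% of their change in bond order, with a synchronicity of 0.84 at the transition state. The blind forecast that the transition state would be early holds: this is an early transition state.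

Charge moves between the partners as well. Partner A has taken up 0.08 e of charge at the transition state, and partner B has given up 0.08 e of charge at the transition state.

Energies remain, so I settle their terms. Unless something else is named, an energy here is an electronic energy at ωB97M-V/def2-TZVP on geometries from B3LYP-D3(BJ)/def2-SVP in the gas phase, and a barrier is counted from the separated molecules. I start with the frontier orbitals of the separate partners. Partner A has the HOMO of partner A at -6.3 eV at B3LYP-D3(BJ)/def2-SVP and the LUMO of partner A at -0.7 eV at B3LYP-D3(BJ)/def2-SVP. Partner B has the HOMO of partner B at -5.6 eV at B3LYP-D3(BJ)/def2-SVP and the LUMO of partner B at 1.0 eV at B3LYP-D3(BJ)/def2-SVP. The gap from the HOMO of partner A to the LUMO of partner B at B3LYP-D3(BJ)/def2-SVP, 7.2 eV, is larger than the gap from the HOMO of partner B to the LUMO of partner A at B3LYP-D3(BJ)/def2-SVP, 5.0 eV.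

What does it cost to bend the partners into shape? The electronic distortion energy of partner B at B3LYP-D3(BJ)/def2-SVP in the gas phase, 9.1 kcal/mol, is smaller than that of partner A, 16.1 kcal/mol. Against that cost stands an electronic interaction energy of -15.3 kcal/mol between the two distorted partners at the transition state at B3LYP-D3(BJ)/def2-SVP in the gas phase. The 16.1 kcal/mol of electronic energy to distort partner A, the 9.1 kcal/mol of electronic energy to distort partner B and the electronic interaction energy of -15.3 kcal/mol between them add up to the barrier of 9.9 kcal/mol in electronic energy above the separated molecules at B3LYP-D3(BJ)/def2-SVP in the gas phase.

I look at the far end of the step. The calculation gives a reaction energy of -49.3 kcal/mol in electronic energy between the separate, relaxed molecules of the two sides at ωB97M-V/def2-TZVP//B3LYP-D3(BJ)/def2-SVP in the gas phase.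

Last comes the climb itself. It comes out as a barrier in electronic energy above the separated molecules at ωB97M-V/def2-TZVP//B3LYP-D3(BJ)/def2-SVP in the gas phase that comes to 15.3 kcal/mol. The blind forecast of 11.0 kcal/mol for the barrier in electronic energy above the separated molecules at ωB97M-V/def2-TZVP//B3LYP-D3(BJ)/def2-SVP in the gas phase came out 4.3 kcal/mol too low.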